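What can I read off these two sides, atom by atom, before any number comes in?

Begin with the groups on and next to the reacting atoms in `CC(=O)OC[C:8](=[O:3])[CH:2]=[C:5]=[O:7].[CH:6]#[CH:1]>>CC(=O)OC[c:8]1[o:3][cH:6][cH:1][c:5](=[O:7])[cH:2]1`. On the left, C8 bears O3 as a ketone oxygen and also a methylene that carries an acetate ester. C2 bears one hydrogen and stands between C8 and C5, and C5 is the ketene carbon, with O7 on it.

As drawn, from left to right, this step is a [4+2] cycloaddition of an alpha-oxoketene with an alkyne to a 4H-pyran-4-one.

The left side holds two molecules. One is the alpha-oxoketene `CC(=O)OC[C:8](=[O:3])[CH:2]=[C:5]=[O:7]`, and the other is the alkyne `[CH:6]#[CH:1]`, whose C6 and C1 carry one hydrogen each. The right side holds one molecule, `CC(=O)OC[c:8]1[cH:2][c:5](=[O:7])[cH:1][cH:6][o:3]1`. Two bonds form, O3-C6 and C5-C1. The six-membered ring they close runs O3, C6, C1, C5, C2, C8, with one oxygen and five carbons. No connection between atoms is lost; what is gone on the product side are multiple bonds of the left side. C8-C2 rises to a double bond. O3-C8 drops to a single bond, and C2-C5 drops to a single bond. C6-C1, a triple bond on the left, is a double bond on the right.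

By reaction energy is meant the difference between the separate, relaxed molecules of the two sides; the comparison is of electronic energies in the gas phase; one set of geometries, optimised at B3LYP-D3(BJ)/def2-SVP, serves both levels. From B3LYP-D3(BJ)/def2-SVP to B3LYP-D3(BJ)/def2-TZVP this step's reaction energy goes from -61.4 kcal/mol to -54.5 kcal/mol; the shift is +6.9 kcal/mol. Within the class, over 277 counted steps, the shift has a median of +7.7 kcal/mol, eight of ten from +7.0 kcal/mol to +8.8 kcal/mol; this step, one of those counted, lies under that span. For a further step of this class, add 7.7 kcal/mol to the value at B3LYP-D3(BJ)/def2-SVP, and the result estimates its reaction energy at B3LYP-D3(BJ)/def2-TZVP, give or take 1.1 kcal/mol, as far as that span reaches from the median; what the margin covers is the shift's spread among the counted steps, not the error of either level. On this step: -61.4 kcal/mol plus 7.7 kcal/mol gives -53.7 kcal/mol; at B3LYP-D3(BJ)/def2-TZVP the calculation gives -54.5 kcal/mol; 0.8 kcal/mol apart, inside the margin; a step beyond the span's end nearer the median can still lie inside the margin, which is the span's longer side.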